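On seeing `C[CH2:7][C@:5](O)([O-:2])[C:1](C)=[O:9]>>C[CH2:7][C@:1](C)([C:5](O)=[O:2])[O-:9]`, the forecaster thought of the alkoxide oxygen O2 as the source of electrons for the whole change.

The step drawn here, read from left to right, is a 1,2-shift of a carbon group in the hydroxide adduct of an aliphatic 1,2-diketone, the migration step of the benzilic acid rearrangement.

Take the drawing atom by atom. On the left, C5 carries a hydroxyl group, the charged oxygen O2, the ethyl group through its methylene carbon C7, and the neighbouring carbon C1. C1 holds a methyl group and the carbonyl oxygen O9. On the right, C7 is bonded to C1, and C5 has become a carboxylic acid carbon that keeps its hydroxyl group. The negative charge stands on O2 at the left and on O9 at the right. C1 starts as a ketone carbon and ends with four single bonds, to C5, its methyl group, C7 and O9. C5 ends with three neighbours: C1, the hydroxyl oxygen and O2. To get from one side to the other, C5-C7 breaks, C7-C1 forms, O2-C5 rises to a double bond and C1-O9 drops to a single bond.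

The forecaster reasoned that the lone pair on O2 would push in to break C5-C7 and that the carbonyl at C1 would take up C7. The forecaster expected collapse to the acid to be strongly favoured, and it reasoned that this push should lower the barrier against a neutral shift. The forecaster judged that a primary alkyl group such as ethyl should be a reluctant migrating group. The forecaster concluded that the barrier should reflect a balance between the good anionic push and the reluctant group. The forecaster reasoned that the step should run downhill because the product would gain a carboxylic acid group and lose a costly geminal oxyanion. The forecaster pictured a bridged arrangement at the transition state with C7 shared between C5 and C1. The forecaster expected C5-C7 to be only somewhat stretched there and C7-C1 to be still long. The forecaster concluded that the transition state should be central.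

Now the calculation. The optimised structure at the top of the path has a single imaginary frequency of 351i cm-1, and the path runs in one stage.

Start with the bond that must break. The path opens with C5-C7 measuring 1.57 Å at the reactant end of the path. Next comes C5-C7 measuring 2.10 Å at the transition state. The forecast of 1.98 Å for C5-C7 came out 0.12 Å too short, which counts as a hit.

Now the bond that must form. The finished bond shows C7-C1 measuring 1.55 Å at the product end of the path. Its partner value is C7-C1 measuring 2.20 Å at the transition state. The forecast of 2.20 Å for C7-C1 came out exactly right, which counts as a hit. C7-C1 at the transition state, 2.20 Å, is longer than C5-C7, 2.10 Å.

Lengths alone leave the electrons out of the account. By bond order is meant the Wiberg bond order in the IAO basis, by charge the IAO charge, at B3LYP-D3(BJ)/ma-def2-SVP (with p functions on hydrogen).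

The charges come next, carbon by carbon. The moving carbon shows C7 with a charge of -0.27 e at the reactant end of the path and then C7 with a charge of -0.34 e at the transition state. The carbon it departs from shows C5 with a charge of 0.38 e at the reactant end of the path and then C5 with a charge of 0.43 e at the transition state. The carbon that receives it shows C1 with a charge of 0.38 e at the reactant end of the path and then C1 with a charge of 0.31 e at the transition state.

Then the motion across the top of the path. Of the stretching of the two forming and breaking bonds in the imaginary mode, C5-C7 makes up 76%.

At that same point the carbon framework carries a C7-C1 bond order of 0.29 at the transition state and a C5-C7 bond order of 0.38. On the oxygen side stand an O2-C5 bond order of 1.44 and a C1-O9 bond order of 1.49. C7-C1 has made 30% of its change in bond order, and C5-C7 has made 58% of its change in bond order. At the transition state, C7-C1 is less advanced than C5-C7. The two forming and breaking bonds have made 44% of their change in bond order on average at the transition state. The blind forecast that the transition state would be central holds: the saddle point is central.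

What remains is the energy. The level is ωB97M-V/def2-TZVP//B3LYP-D3(BJ)/ma-def2-SVP (with p functions on hydrogen) in a conductor-like polarizable continuum model of water and the energies are given in electronic energy, unless something else is named; a barrier is counted from the reactant at its lowest located minimum; the geometries were optimised in that medium too. The whole step carries a reaction energy in electronic energy between the separate, relaxed molecules of the two sides at ωB97M-V/def2-TZVP//B3LYP-D3(BJ)/ma-def2-SVP (with p functions on hydrogen) in a conductor-like polarizable continuum model of water that comes to -4.3 kcal/mol. As for the surroundings, going from the gas phase to a conductor-like polarizable continuum model of water at B3LYP-D3(BJ)/ma-def2-SVP (with p functions on hydrogen), both on the geometries optimised in a conductor-like polarizable continuum model of water, in electronic energy, lowers the barrier, counted from the reactant at its lowest located minimum, by 1.4 kcal/mol. For the climb itself, on the geometries optimised at B3LYP-D3(BJ)/ma-def2-SVP (with p functions on hydrogen), the saddle point's and those of the minima on both sides, the barrier in electronic energy above the reactant at its lowest located minimum in a conductor-like polarizable continuum model of water comes to 21.3 kcal/mol at B3LYP-D3(BJ)/ma-def2-SVP (with p functions on hydrogen), 20.3 kcal/mol at B3LYP-D3(BJ)/def2-TZVP, 23.3 kcal/mol at M06-2X/def2-TZVP, 20.7 kcal/mol at PBE0-D3(BJ)/def2-TZVP and 24.8 kcal/mol at ωB97M-V/def2-TZVP. The blind forecast of 16.0 kcal/mol for the barrier in electronic energy above the reactant at its lowest located minimum at ωB97M-V/def2-TZVP//B3LYP-D3(BJ)/ma-def2-SVP (with p functions on hydrogen) in a conductor-like polarizable continuum model of water came out 8.8 kcal/mol too low.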